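How far have the two migrating hydrogens travelled at the saddle point of this step, and how high does that saddle point lie?

The reaction as drawn is `c1coc([C:2]2=[CH:6][CH2:8][CH2:1][CH:5]=[CH:12]2)c1.[CH:4]#[CH:11]>>c1coc(-[c:2]2[cH:12][cH:5][cH:1][cH:8][cH:6]2)c1.[CH2:4]=[CH2:11]`. The step drawn here, read from left to right, is a transfer of two hydrogens from a cyclohexadiene to an alkyne, drawn as one step. Partner A is `[CH:5]1=[CH:12][C:2](c2ccco2)=[CH:6][CH2:8][CH2:1]1`, which bears C1, C2, C5, C6, C8, H1, C12 and H8, and partner B is `[CH:4]#[CH:11]`, which bears C4 and C11.

Partner A is a six-membered carbon ring with a five-membered oxygen ring as substituent. That substituent stands on C2. C8 and C1 are neighbouring saturated ring carbons, with H8 on C8 and H1 on C1. In partner B, C4 and C11 share the triple bond. Two bonds form, H8-C4 and H1-C11, and two break, H8-C8 and C1-H1. H8 goes from C8 to C4, and H1 goes from C1 to C11. The triple bond C4-C11 ends as a double bond, and the ring of partner A ends with no saturated carbon. Does one hydrogen cross while the other waits on the ring, or do they cross as a pair?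

The optimised saddle point has lengths of 1.49 Å for H8-C4 and 1.53 Å for H1-C11 and 1.26 Å for H8-C8 and 1.24 Å for C1-H1 at the transition state. The two breaking bonds start out with an H8-C8 distance of 1.11 Å at the reactant end of the path and a C1-H1 distance of 1.10 Å. The two forming bonds end with an H8-C4 distance of 1.09 Å at the product end of the path and an H1-C11 distance of 1.09 Å.

What do the bond orders say about the progress of each bond? Charges are IAO charges and bond orders are Wiberg bond orders in the IAO basis, at B3LYP-D3(BJ)/def2-SVP. H8-C4 has covered 34% of the way to its product bond order at the transition state, and H1-C11 has covered 31% of the way to its product bond order. On the ring side, H8-C8 has covered 36% of the way to its product bond order, and C1-H1 has covered 34% of the way to its product bond order. Where does that place the saddle point between reactant and product? The four forming and breaking bonds have made 34% of their change in bond order on average, and the saddle point is early.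

The question of the pair is settled by the path: along the path the bonds change in one stage. Along the path H8-C4 and H1-C11 change together, and along the path H8-C8 and C1-H1 change together. The step carries a synchronicity of 0.97 at the transition state.

How high is the saddle point? For the energies, unless the sentence names something else, read every energy as electronic energy at ωB97M-V/def2-TZVP on geometries from B3LYP-D3(BJ)/def2-SVP in the gas phase and every barrier as measured from the complex of the two partners. The calculation gives a barrier of 36.3 kcal/mol above the complex of the two partners, in electronic energy at ωB97M-V/def2-TZVP//B3LYP-D3(BJ)/def2-SVP in the gas phase.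

What does it cost to bend each partner into shape? The electronic distortion energy of partner A at B3LYP-D3(BJ)/def2-SVP in the gas phase, 23.2 kcal/mol, is larger than that of partner B, 13.7 kcal/mol. The 23.2 kcal/mol of electronic energy to distort partner A, the 13.7 kcal/mol of electronic energy to distort partner B and the electronic interaction energy of -14.2 kcal/mol between them add up to the barrier of 22.7 kcal/mol in electronic energy above the separated molecules at B3LYP-D3(BJ)/def2-SVP in the gas phase.

Where does the step end? It closes with a reaction energy of -50.5 kcal/mol between the minima at the two ends of the path, in electronic energy at ωB97M-V/def2-TZVP//B3LYP-D3(BJ)/def2-SVP in the gas phase.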